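What could the forecaster see? It had the drawn structures, the bonds that change, the level, the medium and the question put to it; it had no number of the calculation. The reaction as drawn is `C[C:8]([CH:7]=[CH2:3])=[CH2:2].Fc1cccc(C[CH:4]=[O:9])c1>>C[C:8]1=[CH:7][CH2:3][C@H:4](Cc2cccc(F)c2)[O:9][CH2:2]1`. The step drawn here, read from left to right, is a hetero-Diels-Alder reaction of a diene with a heterodienophile. Partner A is `[CH2:3]=[CH:7][C:8](=[CH2:2])C`, which bears C2, C3, C7 and C8, and partner B is `[O:9]=[CH:4]Cc1cccc(F)c1`, which bears C4 and O9.

The drawing tells a good deal. C2 and C3 are the two methylene ends of partner A, and C8, bonded to C2, carries the methyl group. C4 is the carbonyl carbon of partner B, and it carries a benzyl arm with fluorine in the meta position. Two bonds form, C3-C4 and C2-O9, and the product holds a ring of six atoms: C2, C8, C7, C3, C4 and O9. C2-C8, C3-C7 and C4-O9 drop to single bonds, and C7-C8 rises to a double bond. What no drawing shows is how high the pass lies, or how long the two new bonds are at its top.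

The forecaster reasoned that nothing on the aldehyde would activate it. It argued that no acid stood by and that the benzyl arm would only weakly perturb the carbonyl. The forecaster thought the carbonyl would be a modest electrophile and the diene a modestly enriched nucleophile. The forecaster inferred that the missing activation would show in the electronic barrier. It reasoned that uniting two molecules in one ordered arrangement would add an entropic cost on top. The forecaster reasoned that the main interaction between diene and carbonyl carbon would drive C3-C4, and it expected that bond to form ahead. The forecaster thought that the oxygen would be a poorer acceptor toward its diene terminus, and it expected C2-O9 to stay clearly longer at the transition state. The forecaster judged that one advanced bond and one lagging bond would still make a transition state central overall.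

What has to be known before anything else is whether the path pauses on its way. The path runs in one stage. The height of the pass comes next, and a height needs a convention: here the level is M06-2X/def2-TZVP//B3LYP-D3(BJ)/def2-SVP in the gas phase, energies are told in free energy (low modes after Grimme, 1 M) and a barrier is measured from the separated molecules, save where something else is named. This step's numbers are for its exo transition state, which lies above the endo one. How far apart do the two ends of the step lie? Between them stands a reaction energy of -11.1 kcal/mol at M06-2X/def2-TZVP//B3LYP-D3(BJ)/def2-SVP in the gas phase, in free energy (low modes after Grimme, 1 M), between the separate, relaxed molecules of the two sides. And the pass itself? The calculation starts from a 19.5 kcal/mol barrier at B3LYP-D3(BJ)/def2-SVP in the gas phase, in electronic energy, above the separated molecules. Several functionals then answer for the same saddle point. With the saddle point and the minima on both sides kept as optimised at B3LYP-D3(BJ)/def2-SVP, the barrier in free energy (low modes after Grimme, 1 M) above the separated molecules in the gas phase comes to 33.7 kcal/mol at B3LYP-D3(BJ)/def2-SVP, 42.2 kcal/mol at B3LYP/6-31G(d), 40.5 kcal/mol at ωB97M-V/def2-TZVP, 41.7 kcal/mol at ωB97X-D/def2-TZVP and 40.8 kcal/mol at M06-2X/def2-TZVP. The blind forecast of 34.0 kcal/mol for the barrier in free energy (low modes after Grimme, 1 M) above the separated molecules at M06-2X/def2-TZVP//B3LYP-D3(BJ)/def2-SVP in the gas phase turned out 6.8 kcal/mol too low.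

What does distorting each partner cost? The electronic distortion energy of partner B at B3LYP-D3(BJ)/def2-SVP in the gas phase, 14.4 kcal/mol, is smaller than that of partner A, 27.4 kcal/mol. Their meeting brings an electronic interaction energy of -22.2 kcal/mol between the two distorted partners at the transition state at B3LYP-D3(BJ)/def2-SVP in the gas phase. Which pairing of frontier orbitals has the narrower gap? The gap from the HOMO of partner B to the LUMO of partner A at B3LYP-D3(BJ)/def2-SVP, 6.0 eV, is larger than the gap from the HOMO of partner A to the LUMO of partner B at B3LYP-D3(BJ)/def2-SVP, 5.5 eV.

Now the geometry, and a definition for what follows: by bond order is meant the Wiberg bond order in the IAO basis, by charge the IAO charge, at B3LYP-D3(BJ)/def2-SVP. How long is the carbon-carbon contact at the top of the pass? The optimised structure shows C3-C4 at 2.06 Å at the transition state, to be set beside C3-C4 at 1.53 Å at the product end of the path. The blind forecast of 2.05 Å for C3-C4 at the transition state turned out 0.01 Å too short, which counts as a hit. For the carbon-oxygen contact the calculation has C2-O9 at 2.06 Å, and then C2-O9 at 1.41 Å at the product end of the path. The blind forecast of 2.40 Å for C2-O9 at the transition state turned out 0.34 Å too long.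

A length leaves open how much of each bond exists. The bond order of C3-C4 at the transition state, 0.46, is larger than that of C2-O9, 0.34. Two ring bonds whose drawn order must change carry a C7-C8 bond order of 1.39 at the transition state and a C4-O9 bond order of 1.45. How far along does that put the new bonds? C3-C4 stands at 47% of its change in bond order, and C2-O9 stands at 35% of its change in bond order. The two forming bonds have made 41% of their change in bond order on average, and the calculation reports a synchronicity of 0.86 at the transition state. The blind forecast that the transition state would be central holds: the saddle point is central.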